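Two unsubstituted methylene ends on one side and a thiocarbonyl group carrying an oxazole ring on the other are what the drawing puts at the reacting atoms: `C1C[C:6](=[CH2:1])[C:3](=[CH2:8])C1.c1coc([CH:2]=[S:9])n1>>c1coc([C@@H:2]2[CH2:1][C:6]3=[C:3](CCC3)[CH2:8][S:9]2)n1`. The step drawn here, read from left to right, is a hetero-Diels-Alder reaction of a diene with a thiocarbonyl compound. The diene, `C1C[C:6](=[CH2:1])[C:3](=[CH2:8])C1`, is a five-membered carbocycle in which the adjacent ring atoms C6 and C3 each carry an exocyclic methylene group, C1 on C6 and C8 on C3. Its partner, `c1coc([CH:2]=[S:9])n1`, is a thioaldehyde: C2 is double-bonded to S9, bears one hydrogen, and is attached to the oxazole ring at the ring carbon that lies between oxygen and nitrogen. The product, `c1coc([C@@H:2]2[CH2:1][C:6]3=[C:3](CCC3)[CH2:8][S:9]2)n1`, is one bicyclic molecule. Its new ring has six members, C2, C1, C6, C3, C8 and S9, and it shares the C6-C3 bond with the five-membered carbocycle. Two bonds form: C1-C2 joins a methylene end of the diene to the thiocarbonyl carbon, and C8-S9 joins the other methylene end to sulfur. C1-C6 and C3-C8 each drop to a single bond, C2-S9 drops to a single bond, and C6-C3 rises to a double bond. In the product, C2 is a stereocentre, drawn with one defined configuration. The level is B3LYP-D3(BJ)/def2-SVP in the gas phase, for geometries and harmonic frequencies too; throughout this class two molecules become one; both reaction energies are taken between the separate, relaxed molecules of the two sides, the reactant side's energy being taken off the product side's. This step's reaction energy is -43.1 kcal/mol in electronic energy and -39.0 kcal/mol with zero-point energy: a correction of +4.1 kcal/mol. Zero-point energy is what vibrations hold even at absolute zero, and the correction is its change from the reactant side to the product side; two molecules end as one, so free motion has turned into further vibrations, and the product side holds more zero-point energy. Over all 30,156 computed steps in which two molecules become one, whatever their class, none larger than 28 non-hydrogen atoms, the corrections have their median at +4.5 kcal/mol; +3.4 kcal/mol to +5.6 kcal/mol holds four in five; so the rule by the count of molecules reads, for a step of no known class: its electronic reaction energy plus 4.5 kcal/mol, with 1.1 kcal/mol as the margin. That count is mostly of cycloadditions, though, and a whole class of any kind can lie outside its margin. The 160 steps counted for this class have their median correction at +3.9 kcal/mol, and four in five of the corrections lie between +3.1 kcal/mol and +4.7 kcal/mol; this step's own correction lies inside that range. The class's rule gives a further step's reaction energy with zero-point energy as its electronic reaction energy plus 3.9 kcal/mol, and its margin is 0.8 kcal/mol, that range's farthest reach from its median, which covers at least four in five of the counted steps; such a margin covers the correction alone and says nothing of how accurate either reaction energy is. Here the rule by the count of molecules yields -38.6 kcal/mol and the calculation -39.0 kcal/mol: a gap of 0.4 kcal/mol, inside that rule's margin of 1.1 kcal/mol. The class's rule yields -43.1 kcal/mol plus 3.9 kcal/mol, that is -39.2 kcal/mol, and leaves 0.2 kcal/mol to the computed -39.0 kcal/mol: inside the class's margin of 0.8 kcal/mol; here the class's rule comes nearer.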